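`[CH:5]#[N+:8][O-:7].COC[C:6](C(F)F)=[O:1]>>COC[C@@:6]1(C(F)F)[O:7][N:8]=[CH:5][O:1]1`

`Cl[C:5]#[N+:8][O-:7].COC[C:6](C(F)F)=[O:1]>>COC[C@@:6]1(C(F)F)[O:7][N:8]=[C:5](Cl)[O:1]1`

Read from left to right, both reactions drawn here are of one class: each is a 1,3-dipolar cycloaddition of a nitrile oxide to a carbonyl group.

The ketone is the same in the hydrogen member and the chloro member: its carbonyl carbon C6 carries a methoxymethyl group on one side and a difluoromethyl group on the other, and O1 is its carbonyl oxygen. The partner in each case is a nitrile oxide, a chain of three atoms, C5, N8 and O7, with C5 triple-bonded to N8, a plus charge on N8 and a minus charge on O7. The bond changes are shared as well. Two bonds form, C5-O1 and O7-C6: the carbon end of the nitrile oxide joins the ketone's oxygen, and its oxygen end joins the ketone's carbon. Nothing breaks outright in the drawing: O1-C6 drops to a single bond, and C5-N8 goes from a triple to a double bond. The one group that changes sits directly on C5, a reacting atom that gains a bond to O1: a hydrogen atom in the hydrogen member, a chlorine atom in the chloro member. Each product is a five-membered ring of C6, O7, N8, C5 and O1, with a double bond between N8 and C5. C6 keeps its methoxymethyl and difluoromethyl groups, and C5 keeps its hydrogen or chlorine.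

Every barrier below is computed at B3LYP-D3(BJ)/def2-SVP in the gas phase; the zero of both barriers is the separated molecules; no lower barrier is named where the two lie within 1.0 kcal/mol; one set of geometries, from B3LYP-D3(BJ)/def2-SVP, serves both kinds of energy, and the harmonic frequencies come from there too; the free energies are for 298.15 K, each molecule taken as an ideal gas at 1 atm; at the saddle point the two molecules move as one: of two molecules' translation and rotation only one molecule's is left, and the free energy counts that loss where the electronic energy does not. The hydrogen member comes to a barrier of 10.3 kcal/mol in electronic energy, the chloro member to one of 4.1 kcal/mol; the chloro member's is the lower by 6.2 kcal/mol. In free energy the barrier is 23.8 kcal/mol for the hydrogen member and 18.6 kcal/mol for the chloro member; the gap is 5.2 kcal/mol, and the lower barrier is the chloro member's. Between electronic energy and free energy the two barriers move by +13.5 kcal/mol (the hydrogen member) and +14.5 kcal/mol (the chloro member); with its sign, as the chloro member's barrier less the hydrogen member's, the gap reads -6.2 kcal/mol and then -5.2 kcal/mol: a move of 1.0 kcal/mol. Among 38 counted pairs that 39 reactions of the class form, a barrier's move has a median size of 13.4 kcal/mol, a gap's move one of 0.6 kcal/mol, and eight of ten gaps move by no more than 1.4 kcal/mol; of the 33 pairs whose gap is called in electronic energy, the order in free energy is the same in 28, the reverse in none and too close to call in 5; this pair is one of those counted. If a further pair of this class is in question, the estimate of the gap in free energy is the gap in electronic energy, to within 1.4 kcal/mol in eight cases of ten; a barrier by itself moves by 13.4 kcal/mol in the median, at least twice as far as a gap (0.6 kcal/mol); these numbers leave aside how near the harmonic treatment comes to the truth. Worked on this pair: a move of 1.0 kcal/mol, within the allowance of 1.4 kcal/mol; the order of the two holds, with the chloro member the lower in electronic energy as in free energy.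

How often such an estimate holds was counted on some computed cases of the class; for further cases it may hold less often.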